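`CC(=O)O[C:5]1=[C:3](C)[CH2:2][O:8][C:1](=O)[CH2:4]1>>CC(=O)O[C:5]([C:3](C)=[CH2:2])=[CH2:4].O=[C:1]=[O:8]`

`C[C:3]1=[C:5](c2ccncc2)[CH2:4][C:1](=O)[O:8][CH2:2]1>>C[C:3]([C:5](c1ccncc1)=[CH2:4])=[CH2:2].O=[C:1]=[O:8]`

One class holds both reactions shown: taken from left to right as drawn, either one is a retro-hetero-Diels-Alder loss of carbon dioxide from a 3,6-dihydro-2-pyranone to a diene.

Same in the acetoxy member and the 4-pyridyl member: one molecule on the left-hand side, a six-membered ring with a ring oxygen, a carbonyl group and one ring double bond; two molecules on the right-hand side, an open-chain diene and carbon dioxide. Ring connections, for my own reference: C1 is the carbonyl carbon, bonded to O8 and C4; O8 is bonded to C2, a methylene; C2 is bonded to C3, which bears the methyl group; C3 is double-bonded to C5; C5 is bonded to C4, the other methylene.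

Two bonds break, C4-C1 and C2-O8, and the ring is gone. C4-C5 rises to a double bond, C3-C2 rises to a double bond, and O8-C1 rises to a double bond, giving carbon dioxide. C5-C3 drops to a single bond. The diene chain reads C4, C5, C3, C2, with C4 and C2 as its methylene ends.

The group that changes sits on C5: the acetoxy group, bonded through an oxygen, or the 4-pyridyl group, bonded through the ring carbon opposite the nitrogen. On both sides it stays on C5, itself an atom whose bonds change. C5 is next to C4, one end of the broken C4-C1; C2-O8 is further off.

Structures are not part of the comparison: reactants and products are the gas-phase ones in both media; a difference of 1.0 kcal/mol or less is too close to call; above that, the lower reaction energy is the more negative or less positive one; the level B3LYP-D3(BJ)/def2-SVP and electronic energy are common to the four reaction energies; both reaction energies are defined alike: the difference between the separate, relaxed molecules of the two sides, with the left-hand side subtracted.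

In the gas phase the reaction energy of the acetoxy member is 4.3 kcal/mol and that of the 4-pyridyl member 4.1 kcal/mol: a difference of 0.2 kcal/mol, too close to call.

In a conductor-like polarizable continuum model of acetonitrile, 6.7 kcal/mol is computed as the reaction energy of the acetoxy member, 8.6 kcal/mol as that of the 4-pyridyl member: a difference of 1.9 kcal/mol, and the acetoxy member lies lower.

The difference, the 4-pyridyl member's reaction energy less the acetoxy member's, is what a formal exchange would cost or give: the 4-pyridyl member's reaction forwards together with the acetoxy member's backwards.

On going from the gas phase to the conductor-like model of acetonitrile the reaction energy of the acetoxy member shifts by +2.4 kcal/mol, the one of the 4-pyridyl member by +4.5 kcal/mol; with its sign, the difference is -0.2 kcal/mol before and +1.9 kcal/mol after the change, 2.1 kcal/mol apart.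

In this class, where 300 pairs of 247 reactions are counted, one reaction energy shifts by 3.2 kcal/mol and a pair's difference by 0.5 kcal/mol (median sizes); in eight pairs out of ten the difference changes by 1.0 kcal/mol at most; for the 215 pairs that can be ranked in the gas phase, the ranking in the conductor-like model of acetonitrile is the same in 198, reversed in 1 and too close to call in 16; the pairs counted for the class include this pair.

In the case of one more pair from this class, the difference in the gas phase serves as the estimate in the conductor-like model of acetonitrile, to within 1.0 kcal/mol eight times out of ten; the lower member stays the lower in 198 of 215 pairs that can be ranked; a difference changes by 0.5 kcal/mol in the median, a reaction energy on its own shifts by 3.2 kcal/mol: at least twice as much; what is measured is the change of medium, not the error of the continuum model.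

Carried over unchanged, this pair's difference would be off by 2.1 kcal/mol, outside the 1.0 kcal/mol allowed; no ranking can be given in the gas phase; in the conductor-like model of acetonitrile the acetoxy member is the lower.

How often such an estimate holds was counted on some computed cases of the class; for further cases it may hold less often.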